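Bonds to make in `C=C[C:1]#[N+:3][O-:2].COC[C:7]#[CH:4]>>C=C[c:1]1[n:3][o:2][cH:4][c:7]1COC`: C1-C7 and O2-C4. Nothing in that drawing breaks outright: N3 stays bonded to both C1 and O2, and C7 stays bonded to C4. On the left, C1 and N3 share a triple bond, and so do C7 and C4. N3 carries the formal plus charge there and O2 the formal minus charge; on the right both are neutral ring atoms. C1 keeps its vinyl group throughout the drawing. C7 keeps the methoxymethyl group, and C4 keeps its one hydrogen.

Note for my own use, which end goes where: O2 bonds to C4, the carbon with the hydrogen, and C1 bonds to C7, the carbon with the methoxymethyl group. Going round the ring on the right: C1, N3, O2, C4, C7, five atoms, with C7 joined back to C1. Three of those atoms come from the molecule with the vinyl group (C1, N3, O2) and two from the other molecule (C7, C4). N3 ends up between C1 and O2, and both substituents stay outside the ring.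

The step drawn here, read from left to right, is a 1,3-dipolar cycloaddition of a nitrile oxide to an alkyne.

Still open from the drawing alone: the height of the climb, the place of the transition state on the path, and how the two new bonds stand there. Two conventions for these notes. Unless something else is named, an energy here is an electronic energy at B3LYP-D3(BJ)/def2-SVP in the gas phase and a barrier is counted from the complex of the two partners. For the bonds, bond orders are Wiberg bond orders in the IAO basis.

The atoms to track along the path are C1 and C7 on one side, O2 and C4 on the other. 2% of the way along the stretch of the path in which the bonds change, the electronic energy at B3LYP-D3(BJ)/def2-SVP in the gas phase lies 12.1 kcal/mol above the complex of the two partners; C1-C7 measures 2.56 Å (bond order 0.07), O2-C4 measures 2.49 Å (0.07).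

Where does the transition state lie? The transition state lies at 26% of the stretch of the path in which the bonds change. What do C1-C7 and O2-C4 measure there? 26% of the way along the stretch of the path in which the bonds change, the electronic energy at B3LYP-D3(BJ)/def2-SVP in the gas phase lies 17.5 kcal/mol above the complex of the two partners; C1-C7 measures 2.25 Å (bond order 0.26), O2-C4 measures 2.27 Å (0.22).

How high is that saddle point? The climb comes out as a 17.5 kcal/mol barrier above the complex of the two partners, in electronic energy at B3LYP-D3(BJ)/def2-SVP in the gas phase. Beside it stands a 20.2 kcal/mol barrier above the complex of the two partners, in electronic energy at ωB97M-V/def2-TZVP//B3LYP-D3(BJ)/def2-SVP in the gas phase.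

Is that transition state early or late? Early or late is judged here by the bond orders: on average the two forming bonds have come 20% of their way at the transition state (early under 40%, late over 60%), which makes it early; the place on the way, in per cent of the stretch, is a second measure. The path runs in one stage.

Now C1-C7 and O2-C4 again, at the close of the stretch. 100% of the way along the stretch of the path in which the bonds change, the electronic energy at B3LYP-D3(BJ)/def2-SVP in the gas phase lies 64.8 kcal/mol below the complex of the two partners; C1-C7 measures 1.49 Å (bond order 1.15), O2-C4 measures 1.44 Å (1.08). The path goes on beyond the point at 100% of that stretch: the energy there is still 7.8 kcal/mol above the minimum at the product end of the path. The step has a -72.6 kcal/mol reaction energy between the minima at the two ends of the path, in electronic energy at B3LYP-D3(BJ)/def2-SVP in the gas phase.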